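The bonds to be made and broken are named by the atom labels of the reaction as drawn: `CC(=O)N[CH2:6][CH2:7][Se@@:3](C)=[O:5]>>CC(=O)N[CH:6]=[CH2:7].C[Se:3][OH:5]`. The step drawn here, read from left to right, is a selenoxide syn elimination. The reactant, `CC(=O)N[CH2:6][CH2:7][Se@@:3](C)=[O:5]`, is a single open-chain molecule in which a chain of two carbons links an amide nitrogen to selenium. The nitrogen bears an acetyl group and one hydrogen, and it is bonded to C6. C6 bears two hydrogens, one of which is the named H6, and it is bonded to the methylene carbon C7. C7 is bonded to Se3. Se3 bears a methyl group and O5, drawn with a double bond, and the drawing specifies its configuration. O5 bears no hydrogen in the reactant. C6 and C7 are neighbours in the chain, so H6 and Se3 stand on adjacent carbons. Five bonds change. H6-O5 forms. H6-C6 breaks. C7-Se3 breaks. C6-C7 rises to a double bond. Se3-O5 drops to a single bond. The bonds of the acetyl group and of the methyl group on selenium are absent from this list of changes. One molecule gives two. The first product, `[CH2:7]=[CH:6]NC(C)=O`, has its new double bond between C6 and C7: C6 now bears the nitrogen and one hydrogen, and C7 ends the chain as a methylene carbon. The second product, `C[Se:3][OH:5]`, has the new H6-O5 bond: O5 now bears the former H6 and is drawn with a single bond to Se3, and Se3 bears the methyl group and O5. B3LYP-D3(BJ)/def2-SVP, gas phase, for energies, geometries and harmonic frequencies alike; in this class one molecule passes through the saddle point, and both barriers count from the reactant at its lowest located minimum. The energy that vibrations keep at absolute zero, the zero-point energy, differs between starting point and saddle point: that difference is added. A correction of -3.7 kcal/mol leads from 22.0 kcal/mol in electronic energy to 18.3 kcal/mol with zero-point energy. 69 reactions counted for the class: a median correction of -3.6 kcal/mol, four in five between -3.9 kcal/mol and -3.3 kcal/mol. What to try on a further reaction of the class: take off 3.6 kcal/mol, allow a margin of 0.3 kcal/mol; at least four cases in five stayed inside that. Here: 22.0 kcal/mol less 3.6 kcal/mol leaves 18.4 kcal/mol, against 18.3 kcal/mol computed: 0.1 kcal/mol apart, inside the margin.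

How often such an estimate holds was counted on some computed cases of the class; for further cases it may hold less often.

With the geometries unchanged, a better level, ωB97M-V/def2-TZVP, gives this step an electronic barrier of 30.0 kcal/mol.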